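The reactant `C[CH:3]1OC[CH2:9][O:7]1` is a five-membered ring holding two oxygen atoms. C3 sits between both of them and carries a methyl group and the hydrogen H3. C9 is a ring methylene carbon bonded to O7 and to the other ring methylene carbon; H9 is one of its hydrogens. C3 and C9 are not bonded to each other. Both are bonded to O7.

Which bonds must change? With labels, the reaction is `C[CH:3]1OC[CH2:9][O:7]1>>C[C:3]1=[O+:7][CH-:9]CO1.[H][H]`. C3-H3 breaks, C9-H9 breaks, and H3-H9 forms as the bond of a free hydrogen molecule. In the ring product C3-O7 rises to a double bond, O7 is drawn with a positive charge and C9 with a negative one. The reacting atoms H3, C3, O7, C9 and H9 make up a ring of five atoms at the transition state.

What would one expect from the structures alone? The forecaster reasoned that the charge-separated product should lie high above the reactant, so that the transition state should come late. The forecaster thought that H3 would leave as a hydride, since the two ring oxygens and the methyl group should support a cation at C3. It reasoned that H9 would leave as a proton, and that the carbanion left on C9 should get only weak help from the neighbouring oxygen. The forecaster concluded that C3-H3 would change before C9-H9. It expected a path in two stages across a single transition state, hydride departure and then proton removal. The forecaster argued that the overlap in such an elimination should be poor, so that the barrier would be very large and would lie near the energy of the product.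

Two conventions come before the numbers. For the energies, unless something else is named, an energy here is an electronic energy at B3LYP-D3(BJ)/def2-SVP in the gas phase, and a barrier is counted from the minimum at the reactant end of the path. For the bonds, the bond orders are of Wiberg's kind, in the IAO basis.

Where do the three bonds stand on the way up? The thing to look at is the distance between the two hydrogens set against the two carbon-hydrogen bonds. The calculation gives a point on the climb: 27% into the stretch of the path in which the bonds change, the electronic energy at B3LYP-D3(BJ)/def2-SVP in the gas phase stands at 66.0 kcal/mol above the minimum at the reactant end of the path; H3-H9 is 1.21 Å long (bond order 0.23), C9-H9 is 1.35 Å long (0.70), C3-H3 is 1.61 Å long (0.58).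

Where does the top lie? According to the calculation, the transition state comes at 62% of the stretch of the path in which the bonds change. On the position, the blind forecast that the transition state would be late holds: judged by how far the bond changes have come, the transition state is late.

How high is it? The path passes over a barrier of 81.7 kcal/mol in electronic energy above the minimum at the reactant end of the path at B3LYP-D3(BJ)/def2-SVP in the gas phase. A second level on the same geometry gives a barrier of 88.8 kcal/mol in electronic energy above the minimum at the reactant end of the path at ωB97M-V/def2-TZVP//B3LYP-D3(BJ)/def2-SVP in the gas phase. Against the height of the path, the blind forecast of 95.0 kcal/mol for the barrier in electronic energy above the minimum at the reactant end of the path at B3LYP-D3(BJ)/def2-SVP in the gas phase came out 13.3 kcal/mol too high.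

What remains of the two carbon-hydrogen bonds beyond the top? The hydrogen pair and its two contacts to the ring are again the thing to look at. The calculation gives there: 77% into the stretch of the path in which the bonds change, the electronic energy at B3LYP-D3(BJ)/def2-SVP in the gas phase stands at 80.9 kcal/mol above the minimum at the reactant end of the path; H3-H9 is 0.82 Å long (bond order 0.81), C9-H9 is 1.88 Å long (0.17), C3-H3 is 2.21 Å long (0.09).

Do the bonds change one by one? For C3-H3 the calculation finds that C3-H3 is half changed at 35% of the stretch of the path in which the bonds change. For the other breaking bond, C9-H9 is half changed at 41% of that stretch. On the sequence, the blind forecast that C3-H3 would change before C9-H9 along the path has the numbers leaning for it: they put C3-H3 ahead, though not by enough on every measure for a firm call.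

How many stages does the path have? On that, the forecast that the path would run in two stages does not hold: along the path the bonds change in one stage.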